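Which bonds have to be made and broken among the labelled atoms of `C=CC[C@@H]1C[C@@H:9]2[C:2](C(=O)OC)=[CH:6][C@H:1]1[C:3](=O)[O:5]2>>C=CC[C@@H]1C[CH:9]=[C:2](C(=O)OC)[CH:6]=[CH:1]1.O=[C:3]=[O:5]`? The step drawn here, read from left to right, is a retro-Diels-Alder loss of carbon dioxide from the bicyclic adduct of a 2-pyrone and an alkene. Two bonds break, C1-C3 and C9-O5. And which bond forms between atoms that were apart? None does; the other changes are changes of order along bonds that are present from the start. What does the reactant look like? You have two bridgehead carbons, C1 and C9, each carrying one hydrogen. Three bridges of two atoms each join them: C2 and C6, linked by a double bond; C3 and O5, the lactone link; and a methylene group bonded to C9 together with a ring carbon bonded to C1, and that ring carbon bears an allyl group. What sits on the other reacting atoms? C2 bears a methyl ester group through its carbonyl carbon, C6 carries one hydrogen, and C3 carries a carbonyl oxygen beside O5. Where do C3 and O5 end up? They make up the small product, `O=[C:3]=[O:5]`, in which O5-C3 rises to a double bond. The larger product is `C=CC[C@H]1[CH:1]=[CH:6][C:2](C(=O)OC)=[CH:9]C1`, a six-membered ring of carbon atoms. In it, C2-C9 rises to a double bond, C1-C6 rises to a double bond, and C6-C2 drops to a single bond. The chain C9, C2, C6, C1 is now a diene, with C9 and C1 at its ends. Each barrier stands above the reactant at its lowest located minimum; the barriers told here are electronic energies, all at B3LYP-D3(BJ)/def2-SVP; nothing was optimised in a solvent model: the gas-phase geometries are kept, and the energy in such a model is computed on them as they are. From the gas phase to a conductor-like polarizable continuum model of toluene this step's barrier goes from 31.7 kcal/mol to 31.2 kcal/mol, a shift of -0.5 kcal/mol with the change of medium. Among the steps counted for the class, 400 in all, this change of medium moves the barrier by -0.9 kcal/mol in the median; -1.2 kcal/mol to -0.3 kcal/mol covers eight of ten steps; this step belongs to those counted and lies within that span. For a further step that belongs to this class, the class's rule gives that step's barrier in the conductor-like model of toluene as the one in the gas phase less 0.9 kcal/mol, in most cases within 0.6 kcal/mol (so far does the span reach from its median); that margin is on the change of medium alone; with 0.6 kcal/mol of margin on 0.9 kcal/mol, eight cases of ten share the sign of the shift, while its size runs from -1.2 kcal/mol to -0.3 kcal/mol. For the step at hand, 31.7 kcal/mol less 0.9 kcal/mol gives 30.8 kcal/mol; the calculation in the conductor-like model of toluene gives 31.2 kcal/mol, a distance of 0.4 kcal/mol, inside the margin; without the 0.9 kcal/mol of the rule the gap is 0.5 kcal/mol.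

How often such an estimate holds was counted on some computed cases of the class; for further cases it may hold less often.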